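`C[C@:8]12[C@@H](C(=O)C(F)(F)F)C[C@H:7]([CH:9]=[N:2]1)[N:5]=[N:4]2>>C[C:8]1=[N:2][CH:9]=[CH:7]C[C@@H]1C(=O)C(F)(F)F.[N:5]#[N:4]`

`C[C@H]1C[C@@H:7]2[CH:9]=[N:2][C@@:8]1(C)[N:4]=[N:5]2>>C[C@H]1C[CH:7]=[CH:9][N:2]=[C:8]1C.[N:5]#[N:4]`

Taken from left to right as drawn, each of the two reactions is a retro-Diels-Alder loss of dinitrogen from the bridged adduct of an azine and an alkene or allene.

One group is swapped, and that is the whole change between the two: the trifluoroacetyl member has a trifluoroacetyl group where the methyl member has a methyl group, on the unlabelled ring carbon bonded to C8. Left-hand side, both members: one bridged ring system, with C7 and C8 as bridgeheads and three bridges of two atoms each. One bridge is C9 and N2, joined by a double bond; one is N4 and N5, also joined by a double bond; the third is the group's ring carbon and a methylene carbon. Right-hand side, both members: two molecules, a six-membered ring with one nitrogen in it, and dinitrogen. Bonds, for both at once: C8-N4 and N5-C7 are gone. C8-N2 rises to a double bond, C7-C9 rises to a double bond, and C9-N2 drops to a single bond. N4-N5, double on the left, is the triple bond of dinitrogen on the right. Now the group. On the left-hand side its ring carbon is bonded to C8, so the group sits next to an atom whose bonds change, and the methylene carbon stands between that ring carbon and C7. On the right-hand side it stays on the same ring carbon, next to C8, which now carries the double bond to N2.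

The four reaction energies are computed at B3LYP-D3(BJ)/def2-SVP for the gas phase; structures are not part of the comparison: reactants and products are those of B3LYP-D3(BJ)/def2-SVP, and so are the harmonic frequencies; for both members the reaction energy is taken between the separate, relaxed molecules of the two sides, right-hand side less left-hand side; lower means further towards the negative; at 1.0 kcal/mol or less apart, two reaction energies are too close to call; in the zero-point-corrected energy each molecule's electronic energy is raised by the zero-point energy of its harmonic vibrations. Taken in electronic energy, the reaction energy is -33.7 kcal/mol in the trifluoroacetyl member's case and -31.6 kcal/mol in the methyl member's: the trifluoroacetyl member is lower in reaction energy by 2.1 kcal/mol. The trifluoroacetyl member's reaction energy in the zero-point-corrected energy amounts to -37.8 kcal/mol, the methyl member's to -35.8 kcal/mol: the trifluoroacetyl member is lower in reaction energy by 2.0 kcal/mol. The difference, the methyl member's reaction energy less the trifluoroacetyl member's, is itself a reaction energy: that of a formal exchange, the methyl member's reaction run forwards and the trifluoroacetyl member's run backwards. The step from electronic energy to the zero-point-corrected energy changes the reaction energy of the trifluoroacetyl member by -4.1 kcal/mol and that of the methyl member by -4.2 kcal/mol; the difference between the two changes by 0.1 kcal/mol, from +2.1 kcal/mol to +2.0 kcal/mol. For 416 counted pairs from 385 reactions of the class, a reaction energy shifts by 4.1 kcal/mol in the median, a difference by 0.1 kcal/mol (sizes only); eight in ten differences change by 0.2 kcal/mol at most; 191 pairs can be ranked in electronic energy, and in the zero-point-corrected energy the ranking is unchanged in 183, reversed in none and lost, as too close, in 8; the pairs counted for the class include this pair. On a further pair from this class, take the difference in the zero-point-corrected energy to be its value in electronic energy: within 0.2 kcal/mol of that value eight times out of ten; the lower member stays the lower in 183 of 191 pairs that can be ranked; a difference changes by 0.1 kcal/mol in the median, a reaction energy on its own shifts by 4.1 kcal/mol: at least twice as much; the 0.2 kcal/mol reflects how the differences scatter, not how accurate the harmonic treatment is. Carried over unchanged, this pair's difference would be off by 0.1 kcal/mol, within the 0.2 kcal/mol allowed; the trifluoroacetyl member stays the lower member, in electronic energy and in the zero-point-corrected energy.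

How often such an estimate holds was counted on some computed cases of the class; for further cases it may hold less often.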